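The forecaster could see the drawn structures, the list of bonds that change, and the method that would be used; it could see no energy, no length and no charge from the calculation. The starting material is `CN[C@H](C#N)CO`, written with labels as `N#C[C@H:9](CO)[NH:6][CH3:8]`. The nitrogen N6 carries a methyl group, whose carbon is C8, and the carbon C9, which bears the cyano group, the hydroxymethyl group and the hydrogen H9. In this step C8-H8 breaks, C9-H9 breaks and H8-H9 forms, so a molecule of hydrogen leaves. What stays is `[CH2+:8][NH:6][C:9](=C=[N-])CO`, drawn with a positive charge on C8 and a negative charge on the nitrogen at the end of the former cyano group. The reacting atoms H8, C8, N6, C9 and H9 make up a ring of five atoms at the transition state.

The forecaster reasoned that the charge-separated product should lie high above the saturated amine. It expected the transition state to come only when the bond changes had largely happened, and that its position on the path would be late. The forecaster thought that the lone pair on N6 could support the positive charge growing on C8, and that H8 could therefore leave like a hydride. It expected the cyano group to take up the negative charge left on C9. The forecaster argued that pulling two hydrogens into bonding distance across the nitrogen would demand a heavy distortion of the skeleton. It expected only limited help from the new bond between the hydrogens, and it guessed a very large barrier on that account. For the geometry it expected a strongly stretched C8-H8 and an H8-H9 contact that would already be close to that of free hydrogen.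

Now to the geometry of the saddle point. At the start the calculation gives C8-H8 at 1.11 Å at the reactant end of the path and C9-H9 at 1.12 Å. At the top of the path it gives lengths of 0.94 Å for H8-H9 and 1.62 Å for C8-H8 and 1.76 Å for C9-H9 at the transition state, and the released hydrogen molecule ends with H8-H9 at 0.76 Å at the product end of the path. To say how far each bond has gone one needs bond orders: charges are IAO charges and bond orders are Wiberg bond orders in the IAO basis, at B3LYP-D3(BJ)/def2-SVP. By that count on average the three forming and breaking bonds stand at 63% of their change in bond order at the transition state, and along the path the bonds change in one stage. The calculation also gives C8-N6 with a bond order of 1.30 at the transition state. On the two hydrogens it finds a charge of -0.01 e on H8 and a charge of -0.03 e on H9.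

The remaining question is how high the climb is. On the convention, barriers are counted from the minimum at the reactant end of the path; unless something else is named they are given in electronic energy, in the gas phase, at ωB97M-V/def2-TZVP//B3LYP-D3(BJ)/def2-SVP. The calculation gives a barrier of 68.2 kcal/mol in electronic energy above the minimum at the reactant end of the path at ωB97M-V/def2-TZVP//B3LYP-D3(BJ)/def2-SVP in the gas phase. For the whole step it gives a reaction energy of 52.7 kcal/mol in electronic energy between the minima at the two ends of the path at ωB97M-V/def2-TZVP//B3LYP-D3(BJ)/def2-SVP in the gas phase.

The guesses can now be taken one by one. On the energy, the blind forecast of 92.0 kcal/mol for the barrier in electronic energy above the minimum at the reactant end of the path at ωB97M-V/def2-TZVP//B3LYP-D3(BJ)/def2-SVP in the gas phase came out 23.8 kcal/mol too high. On where the saddle point lies, the blind forecast that the transition state would be late holds: this is a late transition state. On the new bond between the hydrogens, the blind forecast of 0.92 Å for H8-H9 at the transition state came out 0.02 Å too short, which counts as a hit. On the bond at the methyl carbon, the forecast of 1.55 Å for C8-H8 came out 0.07 Å too short, which counts as a hit.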